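The alcohol `C[CH2:4]O` carries on its carbinol carbon C4 a methyl group, a hydroxyl group and the hydrogen H4. Its partner `N/[CH:5]=[N:9]/N` has a carbon-nitrogen double bond between C5 and N9, with an amino group on each of these two atoms. The reaction as drawn is `C[CH2:4]O.N/[N:9]=[CH:5]/N>>C[C@@H:4](O)[C@@H:5](N)[NH:9]N`.

Reading the two sides against each other, two bonds form and one breaks. C4-C5 forms and joins the two carbon atoms. H4-N9 forms as the hydrogen passes from carbon to nitrogen. C4-H4 breaks, and C5-N9 drops to a single bond. The atoms C4, H4, N9 and C5 make up a ring of four atoms at the transition state. The methyl, hydroxyl and amino groups all stay where they are.

From the structures alone one would expect a costly step. The forecaster reasoned that a four-centre addition of a carbon-hydrogen bond would demand a great deal. The hydroxyl group on C4 should weaken C4-H4 somewhat, and the amino groups should make N9 a decent proton acceptor. Those same amino groups should make C5 a poor acceptor for C4, so the new carbon-carbon bond would form reluctantly. The forecaster judged the step to be uphill, so the transition state should be product-like and late. The forecaster reasoned that C4 moving in on C5 would bring H4 over N9, so C4-C5 should change before H4-N9. It expected all of this to run in one stage through one transition state.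

Now to the calculation. What follows is electronic energy at B3LYP-D3(BJ)/def2-SVP in the gas phase wherever nothing else is named, with each barrier counted from the complex of the two partners. The bond orders are of Wiberg's kind, in the IAO basis.

Where do C4, C5, H4 and N9 stand near the start of the stretch? At 4% of the stretch of the path in which the bonds change the electronic energy at B3LYP-D3(BJ)/def2-SVP in the gas phase is 43.6 kcal/mol above the complex of the two partners, with C4-C5 at 2.38 Å (bond order 0.02), H4-N9 at 1.87 Å (0.01), C4-H4 at 1.05 Å (0.81).

Where does the transition state lie? The transition state lies at 38% of the stretch of the path in which the bonds change. As for its character, the blind forecast that the transition state would be late does not hold: judged by how far the bond changes have come at the transition state, 49% on average (under 40% early, over 60% late), the transition state is central; the per cent of the stretch says where it lies on the way, which is another measure. The bond to compare here is C4-H4. C4-H4 is further along than C4-C5 at the transition state, and at the transition state, H4-N9 is less advanced than C4-H4.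

How high does the transition state stand? The calculation gives a barrier in electronic energy above the complex of the two partners at ωB97M-V/def2-TZVP//B3LYP-D3(BJ)/def2-SVP in the gas phase that comes to 93.5 kcal/mol. Beside it stands a barrier in electronic energy above the complex of the two partners at B3LYP-D3(BJ)/def2-SVP in the gas phase that comes to 92.4 kcal/mol. The blind forecast of 52.0 kcal/mol for the barrier in electronic energy above the complex of the two partners at B3LYP-D3(BJ)/def2-SVP in the gas phase was 40.4 kcal/mol too low.

Do the bonds change together or one after the other? C4-H4 reaches half of its change at 29% of the stretch of the path in which the bonds change; H4-N9 reaches half of its change at 41% of that stretch; C4-C5 reaches half of its change at 46% of that stretch. The sequence: the blind forecast that C4-C5 would change before H4-N9 along the path stays open: the calculation does not settle it. The forecast that the path would run in one stage holds: along the path the bonds change in one stage.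

Where do C4-C5, H4-N9 and C4-H4 stand at the close of the stretch? At 99% of the stretch of the path in which the bonds change the electronic energy at B3LYP-D3(BJ)/def2-SVP in the gas phase is 27.6 kcal/mol above the complex of the two partners, with C4-C5 at 1.93 Å (bond order 0.81), H4-N9 at 1.03 Å (0.90), C4-H4 at 2.47 Å (0.00). The point at 99% of that stretch is not the path's end: its energy stands 26.8 kcal/mol above the minimum at the product end of the path. The calculation finds a 0.8 kcal/mol reaction energy in electronic energy between the minima at the two ends of the path at B3LYP-D3(BJ)/def2-SVP in the gas phase.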